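Start from the bonds: in `CCC(=O)/[C:3](=[C:2](\C)[CH-:1][N+:8](C)=[CH2:7])[CH3:9]>>CCC(=O)[C:3](/[C:2](C)=[CH:1]\[N:8](C)[CH3:7])=[CH2:9]`, H9-C7 forms and H9-C9 breaks. The step drawn here, read from left to right, is a [1,6] shift of hydrogen from a methyl group, cis to the dipole on the far carbon of the vinyl group, to the methylene end of a vinyl azomethine ylide, giving an N-methyl-1-aminodiene.

Reading the drawing: H9 starts on C9, a methyl carbon attached to C3, and ends on C7, which in the reactant is the methylene carbon double-bonded to N8. C3 also carries the propanoyl group, C2 a methyl group and N8 a methyl group. N8 bears the formal positive charge and C1 the formal negative charge; the product as drawn has neither. C7 ends up as a methyl carbon on N8, and C9 as a methylene end on C3. The drawn bonds between them change too: C9-C3 rises to a double bond, C2-C1 rises to a double bond, C3-C2 drops to a single bond, and N8-C7 drops to a single bond.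

The saddle point and the minima on both sides were optimised at B3LYP-D3(BJ)/def2-SVP, the geometry's own level; each other level below is a single point on those geometries. How high is the barrier for carrying H9 from C9 to C7? What is the reaction energy? And how far do those two numbers differ from level to level?

Unless something else is named, barriers are counted from the minimum at the reactant end of the path and given in electronic energy, in the gas phase, at B3LYP-D3(BJ)/def2-SVP. For this hydrogen transfer the calculation has a 4.0 kcal/mol barrier above the minimum at the reactant end of the path, in electronic energy at B3LYP-D3(BJ)/def2-SVP in the gas phase. The step as drawn comes with a reaction energy of -17.6 kcal/mol between the minima at the two ends of the path, in electronic energy at B3LYP-D3(BJ)/def2-SVP in the gas phase.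

Now the other levels, one name at a time. A first single point gives a 3.7 kcal/mol barrier above the minimum at the reactant end of the path, in electronic energy at ωB97X-D/def2-SVP//B3LYP-D3(BJ)/def2-SVP in the gas phase. Alongside stands a reaction energy of -21.8 kcal/mol between the minima at the two ends of the path, in electronic energy at ωB97X-D/def2-SVP//B3LYP-D3(BJ)/def2-SVP in the gas phase. In electronic energy in the gas phase, the change from B3LYP-D3(BJ)/def2-SVP to ωB97X-D/def2-SVP//B3LYP-D3(BJ)/def2-SVP moves the barrier, counted from the minimum at the reactant end of the path, by 0.3 kcal/mol: the two values count as about the same.

A second single point has a 5.7 kcal/mol barrier above the minimum at the reactant end of the path, in electronic energy at ωB97X-D/def2-TZVP//B3LYP-D3(BJ)/def2-SVP in the gas phase. Beside it stands a reaction energy of -21.5 kcal/mol between the minima at the two ends of the path, in electronic energy at ωB97X-D/def2-TZVP//B3LYP-D3(BJ)/def2-SVP in the gas phase. In electronic energy in the gas phase, the change from B3LYP-D3(BJ)/def2-SVP to ωB97X-D/def2-TZVP//B3LYP-D3(BJ)/def2-SVP raises the barrier, counted from the minimum at the reactant end of the path, by 1.7 kcal/mol.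

A third single point has a 6.5 kcal/mol barrier above the minimum at the reactant end of the path, in electronic energy at ωB97M-V/def2-TZVP//B3LYP-D3(BJ)/def2-SVP in the gas phase. Next to it comes a reaction energy of -22.6 kcal/mol between the minima at the two ends of the path, in electronic energy at ωB97M-V/def2-TZVP//B3LYP-D3(BJ)/def2-SVP in the gas phase. In electronic energy in the gas phase, the change from B3LYP-D3(BJ)/def2-SVP to ωB97M-V/def2-TZVP//B3LYP-D3(BJ)/def2-SVP raises the barrier, counted from the minimum at the reactant end of the path, by 2.5 kcal/mol.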